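Question: for the rearrangement `C[C:2](C)([C:9](O)=[O:7])[CH2:3]N>>C[C:2]1(C)[O:7][C:9]1(O)[CH2:3]N`, what does each level of theory give for the barrier and the reaction energy, and by how much does each barrier differ from that of the level at which the geometries were found?

Answer. The bonds change within a ring of four reacting atoms at the saddle point, made up of C2, C3, C9 and O7. In the reactant `C[C:2](C)([CH2:3]N)[C:9](=[O:7])O`, C2 carries two methyl groups, the aminomethyl carbon C3 and the carboxyl carbon C9, and C9 is doubly bonded to O7. On the way to the product `C[C:2]1(C)[O:7][C:9]1(O)[CH2:3]N`, C2-C3 breaks and C3-C9 forms, so the aminomethyl group moves from C2 to C9. C2-O7 forms as well, and C9-O7 drops to a single bond. In the product as drawn, C2, O7 and C9 make up a ring of three atoms, and C9 keeps its hydroxyl group.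

The saddle point and the minima on both sides were optimised at B3LYP-D3(BJ)/def2-SVP in the gas phase. Every other level is a single point on those geometries. How high is the barrier at each of these levels? How far above or below the reactant does the product lie? A word on convention comes before the energies: barriers are counted from the minimum at the reactant end of the path; unless something else is named they are given in electronic energy, in the gas phase, at B3LYP-D3(BJ)/def2-SVP.

As for the climb to the saddle point, the barrier in electronic energy above the minimum at the reactant end of the path in the gas phase, always with the saddle point and the minima on both sides as optimised at B3LYP-D3(BJ)/def2-SVP, comes to 82.5 kcal/mol at B3LYP-D3(BJ)/def2-SVP, 82.0 kcal/mol at B3LYP/def2-SVP, 84.2 kcal/mol at M06-2X/def2-TZVP and 83.1 kcal/mol at ωB97M-V/def2-TZVP.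

Now the reaction energies, in the same order of levels. At the geometry's own level the step has a reaction energy in electronic energy between the minima at the two ends of the path at B3LYP-D3(BJ)/def2-SVP in the gas phase that comes to 37.5 kcal/mol. The single points give a reaction energy in electronic energy between the minima at the two ends of the path at B3LYP/def2-SVP//B3LYP-D3(BJ)/def2-SVP in the gas phase that comes to 35.8 kcal/mol. Next comes a reaction energy in electronic energy between the minima at the two ends of the path at M06-2X/def2-TZVP//B3LYP-D3(BJ)/def2-SVP in the gas phase that comes to 33.9 kcal/mol. The remaining single points yield a reaction energy in electronic energy between the minima at the two ends of the path at ωB97M-V/def2-TZVP//B3LYP-D3(BJ)/def2-SVP in the gas phase that comes to 35.4 kcal/mol.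

What remains is the difference of each barrier from that of the geometry's own level. Set against B3LYP-D3(BJ)/def2-SVP, B3LYP/def2-SVP//B3LYP-D3(BJ)/def2-SVP moves the barrier, counted from the minimum at the reactant end of the path, by 0.5 kcal/mol, which counts as about the same, both in electronic energy in the gas phase. Set against B3LYP-D3(BJ)/def2-SVP, M06-2X/def2-TZVP//B3LYP-D3(BJ)/def2-SVP raises the barrier, counted from the minimum at the reactant end of the path, by 1.6 kcal/mol, both in electronic energy in the gas phase. Set against B3LYP-D3(BJ)/def2-SVP, ωB97M-V/def2-TZVP//B3LYP-D3(BJ)/def2-SVP moves the barrier, counted from the minimum at the reactant end of the path, by 0.5 kcal/mol, which counts as about the same, both in electronic energy in the gas phase.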